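`CC(C)(C)OC(=O)[CH:4]=[N+:5]=[N-:9].CS[CH:2]=[CH2:6]`

Which bonds are new and which are lost on the product side of this step, and what does each reacting atom carry as drawn?

A tert-butyl ester group and one hydrogen sit on C4 of the diazo compound `CC(C)(C)OC(=O)[CH:4]=[N+:5]=[N-:9]`, and a methylthio group and one hydrogen sit on C2 of the alkene `CS[CH:2]=[CH2:6]`, whose other alkene carbon, C6, is a methylene end. The product is `CS[C@H:2]1[C@@H:4](C(=O)OC(C)(C)C)[N:5]=[N:9][CH2:6]1`. As drawn, from left to right, this step is a 1,3-dipolar cycloaddition of a diazo compound to an alkene.

In the diazo compound, C4 is doubly bonded to N5, and N5 is doubly bonded to the terminal nitrogen N9, with a formal plus charge on N5 and a formal minus charge on N9. The product carries neither charge. On the product side two bonds are new: C4-C2 joins the ester-bearing carbon to the sulfur-bearing carbon, and N9-C6 joins the terminal nitrogen to the methylene end. C4-N5 drops to a single bond, and C2-C6 drops to a single bond. The product is a ring of five atoms, C2, C4, N5, N9 and C6. C2 and C4 are stereocentres in the product, each drawn with a defined configuration.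

A reaction energy is the difference between the separate, relaxed molecules of the two sides; one set of geometries, optimised at B3LYP-D3(BJ)/def2-SVP, serves both levels; all energies are electronic energies in the gas phase.

For this step the calculation gives a reaction energy of -27.7 kcal/mol at B3LYP-D3(BJ)/def2-SVP and of -32.5 kcal/mol at ωB97M-V/def2-TZVP: a shift of -4.8 kcal/mol.

Among the 719 steps counted for this class, the same change of level shifts the reaction energy by -5.9 kcal/mol in the median, by -7.4 kcal/mol to -4.4 kcal/mol in eight of ten; this step, one of those counted, lies inside that span.

For a further step of this class, its reaction energy at B3LYP-D3(BJ)/def2-SVP less 5.9 kcal/mol stands for the one at ωB97M-V/def2-TZVP, give or take 1.5 kcal/mol, as far as that span reaches from the median; the margin is on the shift between the two levels alone, not on how accurate either level is.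

This step by the rule: -27.7 kcal/mol less 5.9 kcal/mol comes to -33.6 kcal/mol, against -32.5 kcal/mol at ωB97M-V/def2-TZVP; the difference, 1.1 kcal/mol, is inside the margin.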